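`C[N-:4][N+:7]#[C:8]C(F)(F)F.Clc1cccc([C:9]#[N:6])c1`

Which bonds change when these two molecules meet, and in what order?

Five atoms make up the ring in which the bonds change, N4, N7 and C8 on one side and N6 and C9 on the other, in the reaction `C[N-:4][N+:7]#[C:8]C(F)(F)F.Clc1cccc([C:9]#[N:6])c1>>C[n:4]1[n:7][c:8](C(F)(F)F)[n:6][c:9]1-c1cccc(Cl)c1`. The step drawn here, read from left to right, is a 1,3-dipolar cycloaddition of a nitrile imine to a nitrile. Partner A is `C[N-:4][N+:7]#[C:8]C(F)(F)F`, which bears N4, N7 and C8, and partner B is `[N:6]#[C:9]c1cccc(Cl)c1`, which bears N6 and C9.

Let us read the drawing atom by atom. In partner A, N4 carries the methyl group and a negative formal charge, N7 carries a positive formal charge, and C8 carries the trifluoromethyl group. In partner B, N6 and C9 form the cyano group, and C9 is attached to the chlorine-bearing benzene ring. Two bonds have to form: C8-N6 and N4-C9. C8-N7 and N6-C9 are drawn as triple bonds on the left, and on the right both lie in the product ring, where each group stays on its own atom.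

That leaves several questions open. Does the ring close in a single event, or is there a stop on the way? How far apart are the new partners at the transition state? Which partner gives electrons?

On the first question, the path has a single stage. The saddle point shows lengths of 2.03 Å for C8-N6 and 2.50 Å for N4-C9 at the transition state. At the other end of the path stand a C8-N6 distance of 1.35 Å at the product end of the path and an N4-C9 distance of 1.37 Å.

To follow the bonds in more detail, note that the charges are IAO charges and the bond orders are of Wiberg's kind, in the IAO basis, at B3LYP-D3(BJ)/def2-SVP. The bond order of N4-C9 at the transition state, 0.14, is smaller than that of C8-N6, 0.30. In terms of progress, C8-N6 has made 23% of its change in bond order at the transition state, and N4-C9 has made 11% of its change in bond order. Along the path N4-C9 lags behind C8-N6. The measure of their timing is a synchronicity of 0.66 at the transition state. The two forming bonds have made 17% of their change in bond order on average at the transition state, and this is an early transition state.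

Now the electrons. Two orbital pairs are on offer, and the gap from the HOMO of partner B to the LUMO of partner A at B3LYP-D3(BJ)/def2-SVP, 5.9 eV, is larger than the gap from the HOMO of partner A to the LUMO of partner B at B3LYP-D3(BJ)/def2-SVP, 5.1 eV. Charge moves as well: partner A has taken up 0.04 e of charge at the transition state, and partner B has given up 0.04 e of charge at the transition state.

Finally, how high is the climb, and where does the step end? Here, energies are given in electronic energy at M06-2X/def2-TZVP//B3LYP-D3(BJ)/def2-SVP in the gas phase, unless something else is named, and a barrier is counted from the separated molecules. The calculation gives a barrier of 10.9 kcal/mol in electronic energy above the separated molecules at M06-2X/def2-TZVP//B3LYP-D3(BJ)/def2-SVP in the gas phase. The step ends with a reaction energy of -86.7 kcal/mol in electronic energy between the separate, relaxed molecules of the two sides at M06-2X/def2-TZVP//B3LYP-D3(BJ)/def2-SVP in the gas phase.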